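`FC(F)(F)[C:2]#[N+:9][O-:8].O=C1C=C(F)C(=O)[CH:7]=[CH:4]1`

Five atoms make up the ring in which the bonds change: C2, N9 and O8 from one molecule, C7 and C4 from the other. The open-chain molecule is `[O-][N+]#CC(F)(F)F`, labelled `FC(F)(F)[C:2]#[N+:9][O-:8]`. In it, C2 carries the trifluoromethyl group and is joined by a triple bond to N9. N9 bears a formal positive charge, and the terminal O8 bears a formal negative charge. The cyclic molecule is `O=C1C=CC(=O)C(F)=C1`, labelled `O=C1C=C(F)C(=O)[CH:7]=[CH:4]1`. Its six-membered carbon ring holds two carbonyl groups and two carbon-carbon double bonds. One of these double bonds joins C7 and C4, and each of these atoms carries one hydrogen. The other double bond carries the fluorine on one of its carbons and a hydrogen on the other. C7 is bonded to the carbonyl carbon that also holds the fluorinated carbon, and C4 is bonded to the second carbonyl carbon.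

The whole change is written `FC(F)(F)[C:2]#[N+:9][O-:8].O=C1C=C(F)C(=O)[CH:7]=[CH:4]1>>O=C1C=C(F)C(=O)[C@H:7]2[C:2](C(F)(F)F)=[N:9][O:8][C@@H:4]12`. In this one step, C2-C7 forms and O8-C4 forms, C7-C4 drops to a single bond, and C2-N9 goes from the triple bond as drawn to a double bond. O8 stays attached to N9 by a bond drawn single on both sides, and the product carries neither formal charge.

The product, `O=C1C(F)=CC(=O)[C@@H:4]2[O:8][N:9]=[C:2](C(F)(F)F)[C@H:7]12`, has two fused rings. The new five-membered ring runs through C7, C2, N9, O8 and C4, and it shares C7-C4 with the six-membered ring. The trifluoromethyl group stays on C2, outside the ring and beside the double bond to N9. C7 and C4 each keep their hydrogen and each stay bonded to a carbonyl carbon. The fluorine stays on the untouched ring double bond, on the side of C7.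

As drawn, this reaction is a 1,3-dipolar cycloaddition of a nitrile oxide to an alkene; a card of that class is counted over 54 such reactions that we have computed ourselves, each with a path that joins its two ends; all of them pair a nitrile oxide with a doubly activated cyclic alkene. The level is ωB97M-V/def2-TZVP//B3LYP-D3(BJ)/def2-SVP in the gas phase, the energies are electronic, and a barrier counts from the separated molecules. The card's barriers have a median of 7.4 kcal/mol; eight of ten lie between 5.1 kcal/mol and 12.6 kcal/mol. As an estimate for a member left out, the median of the others has a mean absolute error of 2.3 kcal/mol; for 56% of the members it lies within two kcal/mol. The card's estimate for this reaction, made without it, comes to 7.3 kcal/mol. Calculated, the barrier is 10.7 kcal/mol. Among the card's barriers this one lies inside the span that holds eight of ten. The estimate missed by 3.4 kcal/mol, too low; that is larger than the card's mean error of 2.3 kcal/mol. At the saddle point, for C2-C7 the card's middle eight tenths run from 2.11 Å to 2.24 Å, the card's estimate is 2.16 Å, the calculated length 2.17 Å; for O8-C4 the card's middle eight tenths run from 2.20 Å to 2.38 Å, the card's estimate is 2.29 Å, the calculated length 2.35 Å. Judged by how far the bond changes have come, the transition state is early.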